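`C/[N+:9]([O-:5])=[CH:1]/c1ccccc1Cl.C[C:2]#[CH:8]>>C[N:9]1[O:5][C:2](C)=[CH:8][C@H:1]1c1ccccc1Cl`

`C/[N+:9]([O-:5])=[CH:1]/C1CC1.C[C:2]#[CH:8]>>C[N:9]1[O:5][C:2](C)=[CH:8][C@H:1]1C1CC1`

The two reactions shown share their class: either one, taken from left to right as drawn, is a 1,3-dipolar cycloaddition of a nitrone to an alkyne.

Both members have the same alkyne on the left-hand side, with a triple bond between C2 and C8, a methyl group on C2 and a hydrogen on C8. In each nitrone, N9 carries a methyl group, is double-bonded to C1 and single-bonded to O5, and bears a formal positive charge, while O5 bears a formal negative charge. The right-hand side of each reaction is one neutral molecule with a five-membered ring of C1, N9, O5, C2 and C8. Two bonds stand there that the left-hand side lacks: C1-C8 and O5-C2. No bond between the labelled atoms is gone outright: C1-N9 drops to a single bond, and C8-C2 is a double bond where the alkyne has a triple bond. The one group that is changed sits on C1: a 2-chlorophenyl group in the 2-chlorophenyl member, a cyclopropyl group in the cyclopropyl member. On both sides it stands directly on an atom whose bonds change: on the left-hand side on the nitrone carbon C1, on the right-hand side on the ring atom C1, between N9 and C8. The chlorine of the 2-chlorophenyl member stands on the ring carbon next to the one bonded to C1.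

Which member has the lower, that is the more negative, reaction energy is said only for differences above 1.0 kcal/mol; structures are not part of the comparison: reactants and products are the gas-phase ones in both media; a reaction energy is, for both members, the difference between the separate, relaxed molecules of the two sides, left-hand side subtracted from right-hand side; the four reaction energies are electronic energies, computed at B3LYP-D3(BJ)/def2-SVP. The reaction energies in the gas phase are -45.6 kcal/mol (the 2-chlorophenyl member) and -49.8 kcal/mol (the cyclopropyl member); the difference comes to 4.2 kcal/mol, and the lower value belongs to the cyclopropyl member. In a conductor-like polarizable continuum model of toluene, -43.0 kcal/mol is computed as the reaction energy of the 2-chlorophenyl member, -46.1 kcal/mol as that of the cyclopropyl member: the cyclopropyl member is lower in reaction energy by 3.1 kcal/mol. The cyclopropyl member's reaction energy less the 2-chlorophenyl member's equals the energy of an exchange on paper, in which the cyclopropyl member's reaction runs forwards and the 2-chlorophenyl member's backwards. The step from the gas phase to the conductor-like model of toluene changes the reaction energy of the 2-chlorophenyl member by +2.6 kcal/mol and that of the cyclopropyl member by +3.7 kcal/mol: the difference goes from -4.2 kcal/mol to -3.1 kcal/mol, a change of 1.1 kcal/mol. For this class the count runs over 301 pairs, which draw on 307 reactions: one reaction energy shifts by 2.9 kcal/mol and a pair's difference by 0.2 kcal/mol (median sizes); in eight pairs out of ten the difference changes by 0.5 kcal/mol at most; a lower member is named in the gas phase in 193 pairs; in the conductor-like model of toluene that member stays lower in 183, gives way in none, and the call is too close in 10; that count includes this pair. In the case of one more pair from this class, take the difference in the conductor-like model of toluene to be its value in the gas phase: within 0.5 kcal/mol of that value eight times out of ten; of the 193 ranked pairs the ranking survives in 183; one reaction energy alone shifts by 2.9 kcal/mol in the median, at least double the 0.2 kcal/mol of a difference; the counts compare one setting with the other and give no verdict on the continuum model. Carried over unchanged, this pair's difference would be off by 1.1 kcal/mol, outside the 0.5 kcal/mol allowed; the ranking is the same both times: the cyclopropyl member lies lower in the gas phase and in the conductor-like model of toluene.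

How often such an estimate holds was counted on some computed cases of the class; for further cases it may hold less often.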